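The formyl member: `C[S@@:4](=[O:3])[CH2:9][CH2:2]C=O>>C[S:4][OH:3].O=C[CH:2]=[CH2:9]`

The 4-pyridyl member: `C[S@:4](=[O:3])[CH2:9][CH2:2]c1ccncc1>>C[S:4][OH:3].c1cc([CH:2]=[CH2:9])ccn1`

As drawn, from left to right, either reaction is a sulfoxide syn elimination.

A single group separates the two reactants, and it stands on C2: a formyl group in the formyl member and, in the 4-pyridyl member, a 4-pyridyl group bonded through the ring carbon opposite the ring nitrogen. Each reactant is a methyl sulfoxide. S4, drawn as a stereocentre, bears a methyl group, O3 and the methylene carbon C9, and C9 is bonded to C2, a carbon that also carries H2. The formyl member is thereby an aldehyde, the 4-pyridyl member a substituted pyridine. In both reactions H2-O3 forms, H2-C2 breaks and C9-S4 breaks, while C2-C9 rises to a double bond and S4-O3 drops to a single bond. The methyl group on S4 takes no part, as none of its bonds changes. The varied group thus sits directly on a reacting atom, the carbon that gives up H2 and takes on the new double bond. Both reactions release the same sulfur product, methanesulfenic acid, in which S4 keeps its methyl group and O3 now carries the former H2. The other product is an alkene with C2 and C9 as its double-bonded carbons: acrolein from the formyl member, vinylpyridine from the 4-pyridyl member, each with the varied group still on C2.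

No lower barrier is named where the two lie within 1.0 kcal/mol; both levels use one set of geometries, optimised at B3LYP-D3(BJ)/def2-SVP; either member's barrier starts from the reactant at its lowest located minimum; the barriers are given in electronic energy, in the gas phase.

At B3LYP-D3(BJ)/def2-SVP, the formyl member has a barrier of 13.7 kcal/mol and the 4-pyridyl member one of 22.6 kcal/mol: the two lie 8.9 kcal/mol apart, and the formyl member has the lower barrier.

At B3LYP-D3(BJ)/def2-TZVP the calculation gives 19.6 kcal/mol for the formyl member and 28.7 kcal/mol for the 4-pyridyl member, a gap of 9.1 kcal/mol with the formyl member as the lower.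

From B3LYP-D3(BJ)/def2-SVP to B3LYP-D3(BJ)/def2-TZVP the formyl member's barrier moves by +5.9 kcal/mol and the 4-pyridyl member's by +6.1 kcal/mol: the gap (the 4-pyridyl member's barrier less the formyl member's) goes from +8.9 kcal/mol to +9.1 kcal/mol and so moves by 0.2 kcal/mol.

Over 74 counted pairs, made of 69 reactions of this class, the sizes of the moves have these medians: 6.2 kcal/mol for a barrier, 0.7 kcal/mol for a gap; for eight of ten gaps the move is 1.5 kcal/mol or less; the order that is called at B3LYP-D3(BJ)/def2-SVP, in 59 pairs, stands at B3LYP-D3(BJ)/def2-TZVP in 54, is turned round in none and is too close to call in 5; this pair is among those counted.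

With a further pair of the class in view, the gap at B3LYP-D3(BJ)/def2-TZVP is usually found within 1.5 kcal/mol of the gap at B3LYP-D3(BJ)/def2-SVP; a single barrier is another matter: its median move, 6.2 kcal/mol, is at least twice the gap's, 0.7 kcal/mol; these numbers are on the change of level alone, not on how true either level is.

Worked on this pair: a move of 0.2 kcal/mol, within the allowance of 1.5 kcal/mol; and the order stands: the lower barrier is the formyl member's at B3LYP-D3(BJ)/def2-SVP and at B3LYP-D3(BJ)/def2-TZVP.

How often such an estimate holds was counted on some computed cases of the class; for further cases it may hold less often.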